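Which bonds change in this step, and what does each side look like?

Start with the groups at the reacting atoms in `CCOC(=O)[C:7](=[CH2:4])[CH2:9][O:1][S@:2](C)=O>>CCOC(=O)[C:7]([CH2:4][S@@:2](C)(=O)=[O:1])=[CH2:9]`. C7 carries the ethyl ester group and is bonded to two methylene carbons, C4 and C9. On the left, C4 is joined to C7 by the double bond, while C9 is joined to C7 by a single bond and bears O1. O1 is the link to S2, which also holds a methyl group and a second oxygen, drawn with a double bond.

As drawn, from left to right, this step is a [2,3] rearrangement of an allyl sulfinate to an allyl sulfone.

On the right, S2 is bonded to C4, to the methyl group and to two oxygens, O1 and the one it already held, both drawn with double bonds. C9 is now a methylene end, and C4 is a methylene carbon linking C7 to S2. The new bond is C4-S2, and it forms at the methylene end of the old double bond. C9-O1 breaks. C7-C9 rises to a double bond, C4-C7 drops to a single bond, and O1-S2 rises to a double bond.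

The comparison is of electronic energies in the gas phase; each reaction energy is taken between the reactant and the product, each at its lowest located minimum; the two levels differ in how the energy is computed, not in the structures: the geometries are those of B3LYP-D3(BJ)/def2-SVP. This step's reaction energy is 2.9 kcal/mol at B3LYP-D3(BJ)/def2-SVP and -12.2 kcal/mol at B3LYP-D3(BJ)/def2-TZVP; the shift is -15.1 kcal/mol; the two levels give the reaction energy opposite signs. Within the class, over 97 counted steps, the median shift is -14.5 kcal/mol and eight of ten fall between -15.4 kcal/mol and -13.2 kcal/mol; among those counted, this step lies inside that span. Given a further step of the class, the reaction energy at B3LYP-D3(BJ)/def2-TZVP is estimated as the one at B3LYP-D3(BJ)/def2-SVP less 14.5 kcal/mol, usually to within 1.3 kcal/mol, as far as that span reaches from the median; such a margin covers the move from one level to the other and says nothing of the error left at the second. Applied to this step, the rule turns 2.9 kcal/mol into -11.6 kcal/mol (less 14.5 kcal/mol); the value computed at B3LYP-D3(BJ)/def2-TZVP is -12.2 kcal/mol; the two values lie 0.6 kcal/mol apart, inside the margin.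

How often such an estimate holds was counted on some computed cases of the class; for further cases it may hold less often.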